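In the nitrile ylide `C[C:4]#[N+:8][CH2-:7]`, a methyl group sits on C4, N8 carries the formal positive charge, and the methylene carbon C7 bonded to it carries the formal negative charge. In the alkene `C[C:3](C(F)(F)F)=[CH2:9]`, C3 bears a methyl group and a trifluoromethyl group, and its double-bond partner C9 is a methylene end with two hydrogens. The product as drawn is `C[C:4]1=[N:8][CH2:7][CH2:9][C@:3]1(C)C(F)(F)F`. The step drawn here, read from left to right, is a 1,3-dipolar cycloaddition of a nitrile ylide to an alkene. Two bonds are new on the product side: C4-C3 links the methyl-bearing carbon of the ylide to the carbon of the alkene that holds both groups, and C7-C9 links the two methylene carbons. No atom is lost from either reactant, and no connection between two atoms is gone. C3-C9 drops to a single bond, and the triple bond at N8 of the ylide is a double bond in the product. The product is a neutral five-membered ring with one nitrogen atom and four carbon atoms. In the product, C3 has four carbon neighbours and is drawn with a defined configuration. The energies are electronic, in the gas phase; only the level of the energy changes: the geometries are those of B3LYP-D3(BJ)/def2-SVP; a reaction energy is the difference between the separate, relaxed molecules of the two sides. At B3LYP-D3(BJ)/def2-SVP this step's reaction energy is -72.9 kcal/mol; at ωB97M-V/def2-TZVP it is -79.1 kcal/mol: a shift of -6.2 kcal/mol. In this class, with 262 steps counted, the same change of level shifts the reaction energy by -6.6 kcal/mol in the median, by -7.9 kcal/mol to -5.8 kcal/mol in eight of ten; this step is among those counted and lies inside that span. For a further step in this class, take 6.6 kcal/mol off the value at B3LYP-D3(BJ)/def2-SVP, and the result estimates its reaction energy at ωB97M-V/def2-TZVP; the margin is 1.3 kcal/mol (how far the span above reaches from its median); it is the shift's spread that the margin measures: how near either level comes to the true value is another matter. On this step: -72.9 kcal/mol less 6.6 kcal/mol gives -79.5 kcal/mol; the value computed at ωB97M-V/def2-TZVP is -79.1 kcal/mol, 0.4 kcal/mol away, inside the margin.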